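The question asks how high the barrier of `c1coc([CH2:7][OH:3])n1.C[CH:6]=[O:5]>>c1coc([CH:7]=[O:3])n1.C[CH2:6][OH:5]` is, and from which starting point, level and medium that height is counted. The alcohol carries a five-membered ring with one oxygen and one nitrogen. That ring is joined through its carbon between the two heteroatoms to C7, which also bears the hydroxyl group and H7. C6 of the aldehyde bears a methyl group and one hydrogen and is double-bonded to O5. Two bonds form, H7-C6 and H3-O5, and two break, H7-C7 and O3-H3. C7-O3 rises to a double bond and C6-O5 drops to a single bond. As drawn, from left to right, this step is an uncatalysed transfer of two hydrogens from an alcohol to a carbonyl group.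

The forecaster reasoned that H7 would have to leave C7 as a hydride from what it mistook for an unactivated carbon; C7 in fact bears both the aromatic ring and an oxygen. It reasoned that H3 would have to hop between two neutral oxygens at the same moment. The forecaster argued that the ring on C7 should spread the negative charge building at C7 and O3. It thought that this should lower the cost somewhat. It thought that the weakly donating methyl group on C6 would partly cancel this. For the overall energy, the forecaster expected the new carbonyl at C7 to gain conjugation with the ring. It also expected the loss of a small internal attraction between the hydroxyl hydrogen and the ring nitrogen. The forecaster concluded that the step should run downhill on balance.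

For the numbers, the level is ωB97M-V/def2-TZVP//B3LYP-D3(BJ)/def2-SVP in the gas phase and the energies are given in electronic energy, unless something else is named; a barrier is counted from the separated molecules. The calculation gives a barrier of 32.0 kcal/mol in electronic energy above the separated molecules at ωB97M-V/def2-TZVP//B3LYP-D3(BJ)/def2-SVP in the gas phase. On the climb, the blind forecast of 40.0 kcal/mol for the barrier in electronic energy above the separated molecules at ωB97M-V/def2-TZVP//B3LYP-D3(BJ)/def2-SVP in the gas phase came out 8.0 kcal/mol too high.

The other starting point is the complex of the two partners. Here the step shows a barrier of 39.3 kcal/mol in electronic energy above the complex of the two partners at ωB97M-V/def2-TZVP//B3LYP-D3(BJ)/def2-SVP in the gas phase. The two zeros can also be compared at the level of the geometries. Counted from the complex of the two partners the barrier in electronic energy at B3LYP-D3(BJ)/def2-SVP in the gas phase is 11.3 kcal/mol higher than counted from the separated molecules. One caution: in a basis of this size each partner borrows the other's basis functions once the two are close, which lowers the complex and the transition state by a few kcal/mol against the separated molecules (basis-set superposition).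

The same geometries can also be taken through other levels. With the saddle point and the minima on both sides kept as optimised at B3LYP-D3(BJ)/def2-SVP, the barrier in electronic energy above the separated molecules in the gas phase comes to 22.4 kcal/mol at B3LYP-D3(BJ)/def2-SVP, 26.6 kcal/mol at B3LYP-D3(BJ)/def2-TZVP, 30.9 kcal/mol at M06-2X/6-311+G(d,p), 27.1 kcal/mol at ωB97X-D/def2-SVP and 32.0 kcal/mol at ωB97M-V/def2-TZVP. With the basis set as the change, in electronic energy in the gas phase, the change from B3LYP-D3(BJ)/def2-SVP to B3LYP-D3(BJ)/def2-TZVP//B3LYP-D3(BJ)/def2-SVP raises the barrier, counted from the separated molecules, by 4.2 kcal/mol. Another functional on the same basis set comes next: in electronic energy in the gas phase, the change from B3LYP-D3(BJ)/def2-SVP to ωB97X-D/def2-SVP//B3LYP-D3(BJ)/def2-SVP raises the barrier, counted from the separated molecules, by 4.7 kcal/mol. The last change swaps functional and basis set at once: in electronic energy in the gas phase, the change from B3LYP-D3(BJ)/def2-SVP to M06-2X/6-311+G(d,p)//B3LYP-D3(BJ)/def2-SVP raises the barrier, counted from the separated molecules, by 8.5 kcal/mol.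

The medium is the final setting to vary. Going from the gas phase to a conductor-like polarizable continuum model of acetonitrile at B3LYP-D3(BJ)/def2-SVP, in electronic energy, moves the barrier, counted from the separated molecules, by 0.8 kcal/mol, which counts as about the same. Going from the gas phase to the SMD (solvation model based on density) continuum model of acetonitrile at B3LYP-D3(BJ)/def2-SVP, in electronic energy, moves the barrier, counted from the separated molecules, by 0.1 kcal/mol, which counts as about the same. A second solvent comes next. Going from the gas phase to a conductor-like polarizable continuum model of toluene at B3LYP-D3(BJ)/def2-SVP, in electronic energy, moves the barrier, counted from the separated molecules, by 0.5 kcal/mol, which counts as about the same. Going from the gas phase to the SMD (solvation model based on density) continuum model of toluene at B3LYP-D3(BJ)/def2-SVP, in electronic energy, moves the barrier, counted from the separated molecules, by 0.3 kcal/mol, which counts as about the same.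

The step has a reaction energy of 4.0 kcal/mol in electronic energy between the separate, relaxed molecules of the two sides at ωB97M-V/def2-TZVP//B3LYP-D3(BJ)/def2-SVP in the gas phase. The blind forecast of -3.0 kcal/mol for the reaction energy in electronic energy between the separate, relaxed molecules of the two sides at ωB97M-V/def2-TZVP//B3LYP-D3(BJ)/def2-SVP in the gas phase came out 7.0 kcal/mol too low. The path has a reaction energy of 5.7 kcal/mol in electronic energy between the minima at the two ends of the path at ωB97M-V/def2-TZVP//B3LYP-D3(BJ)/def2-SVP in the gas phase. It also has a reaction energy of 4.2 kcal/mol in electronic energy between the minima at the two ends of the path at B3LYP-D3(BJ)/def2-SVP in the gas phase.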